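What can be read off the drawing before any energy is asked for? In `CO/[CH:7]=[CH:2]/[O:9][CH2:3][CH:8]=[CH2:4]` a methoxy group sits on C7, one end of the vinyl unit, and C2 next to it is joined through O9 to the allyl chain of C3, C8 and C4, which carries hydrogens alone. On the way to `CO[C@@H:7]([CH2:4][CH:8]=[CH2:3])[CH:2]=[O:9]` the bond C7-C4 forms and O9-C3 breaks. C2-O9 rises to a double bond, as does C3-C8, while C7-C2 drops to a single bond, as does C8-C4. The six reacting atoms make a ring at the transition state, and its shape here is a boat.

How high should such a saddle point lie? The forecaster reasoned that the methoxy group on C7 would ease the reaction somewhat. It reasoned that the bare allyl end would add no penalty at C4. The boat was expected to lie above a chair, so the barrier should come out above that of a chair path. For the reaction energy, the forecaster argued that trading the carbon-carbon double bond for a carbonyl should release energy. It thought that the reactant alkene with its two alkoxy groups would be specially stabilised, so the release should be attenuated.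

Which barrier is meant has to be fixed before any figure: unless something else is named, an energy here is an electronic energy at ωB97M-V/def2-TZVP on geometries from B3LYP-D3(BJ)/def2-SVP in the gas phase, and a barrier is counted from the reactant at its lowest located minimum. So defined, the calculation gives a barrier of 34.9 kcal/mol in electronic energy above the reactant at its lowest located minimum at ωB97M-V/def2-TZVP//B3LYP-D3(BJ)/def2-SVP in the gas phase. On the height, the blind forecast of 33.0 kcal/mol for the barrier in electronic energy above the reactant at its lowest located minimum at ωB97M-V/def2-TZVP//B3LYP-D3(BJ)/def2-SVP in the gas phase came out 1.9 kcal/mol too low, which counts as a hit.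

From where else can one count? From the other starting point the calculation gives a barrier of 34.4 kcal/mol in electronic energy above the minimum at the reactant end of the path at ωB97M-V/def2-TZVP//B3LYP-D3(BJ)/def2-SVP in the gas phase.

What do other levels make of the same saddle point? According to the calculation, on this one geometry the barrier in electronic energy above the reactant at its lowest located minimum in the gas phase comes to 27.0 kcal/mol at B3LYP-D3(BJ)/def2-SVP, 30.7 kcal/mol at PBE0-D3(BJ)/def2-SVP, 33.9 kcal/mol at ωB97X-D/def2-TZVP and 34.9 kcal/mol at ωB97M-V/def2-TZVP. Against the geometry's own level, going from B3LYP-D3(BJ)/def2-SVP to PBE0-D3(BJ)/def2-SVP//B3LYP-D3(BJ)/def2-SVP, in electronic energy in the gas phase, raises the barrier by 3.7 kcal/mol, and going from B3LYP-D3(BJ)/def2-SVP to ωB97X-D/def2-TZVP//B3LYP-D3(BJ)/def2-SVP, in electronic energy in the gas phase, raises the barrier by 6.9 kcal/mol.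

What remains is the balance of the two sides, for which the calculation gives a reaction energy of -19.6 kcal/mol in electronic energy between the separate, relaxed molecules of the two sides at ωB97M-V/def2-TZVP//B3LYP-D3(BJ)/def2-SVP in the gas phase. On the reaction energy, the blind forecast of -15.0 kcal/mol for the reaction energy in electronic energy between the separate, relaxed molecules of the two sides at ωB97M-V/def2-TZVP//B3LYP-D3(BJ)/def2-SVP in the gas phase came out 4.6 kcal/mol too high.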